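`CC(=O)Oc1ccc([C:3]#[N+:5][S-:4])cc1.CO[CH:2]=[CH2:7]>>CO[C@H:2]1[S:4][N:5]=[C:3](c2ccc(OC(C)=O)cc2)[CH2:7]1`

`CC(=O)Oc1ccc([C:3]#[N+:5][S-:4])cc1.C[CH:2]=[CH2:7]>>CC(=O)Oc1ccc([C:3]2=[N:5][S:4][C@@H:2](C)[CH2:7]2)cc1`

As drawn, from left to right, either reaction is a 1,3-dipolar cycloaddition of a nitrile sulfide to an alkene.

Both the methoxy member and the methyl member start from the same nitrile sulfide. Its reacting chain is C3, N5 and S4: C3 is triple-bonded to N5, N5 is bonded to S4, and the drawing puts a formal plus on N5 and a formal minus on S4. C3 is attached to a benzene ring, and at the para position of that ring sits an acetate ester, bonded through its oxygen. Neither the ring nor the ester has a bond that changes in the drawing.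

The partner in each reaction is an alkene with the double bond C7-C2, where C7 is a methylene end. Two bonds form in both reactions: C3-C7 joins the nitrile carbon to the methylene end, and S4-C2 joins the sulfur to the other alkene carbon. No bond is drawn as breaking. C3-N5 is drawn triple in the nitrile sulfide and double in the product, and C7-C2 drops to a single bond.

The methoxy member is the reaction drawn first, and the methyl member is the one drawn second. The one group that is changed sits on C2, an atom that gains a bond to S4. The methoxy member has a methoxy group there, attached through oxygen, which makes its alkene methyl vinyl ether. The methyl member has a methyl group there, which makes its alkene propene.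

Each product is a five-membered ring. Its ring atoms run S4, N5, C3, C7, C2, and N5 and S4 carry no formal charge in it. C3 keeps the aryl ring with its ester, and C2 keeps the changed group, right beside the sulfur.

Both media use one set of geometries, optimised in the gas phase; the barriers are given in electronic energy, all of them at B3LYP-D3(BJ)/def2-SVP; the zero of both barriers is the separated molecules; a gap is called only where it is larger than 1.0 kcal/mol.

The methoxy member comes to a barrier of 3.9 kcal/mol in the gas phase, the methyl member to one of 5.0 kcal/mol: the methoxy member has the lower barrier, by 1.1 kcal/mol.

The methoxy member's barrier stands at 4.8 kcal/mol and the methyl member's at 6.2 kcal/mol in a conductor-like polarizable continuum model of toluene; between the two lies a gap of 1.4 kcal/mol, the methoxy member being the lower.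

The change from the gas phase to the conductor-like model of toluene moves the methoxy member's barrier by +0.9 kcal/mol and the methyl member's by +1.2 kcal/mol: the gap (the methyl member's barrier less the methoxy member's) goes from +1.1 kcal/mol to +1.4 kcal/mol and so moves by 0.3 kcal/mol.

Taking the counted pairs of the class together, 522 pairs of 364 reactions, the median size of a barrier's move is 1.5 kcal/mol, that of a gap's move 0.3 kcal/mol; 0.6 kcal/mol or less is the move of eight gaps in ten; 284 of the pairs have a gap that is called in the gas phase: in the conductor-like model of toluene the order is kept in 258 of these, turned round in none and too close to call in 26; this pair is one of those counted.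

Where a further pair of the class comes in, carry the gap over from the gas phase to the conductor-like model of toluene unchanged and allow 0.6 kcal/mol, which covers eight cases of ten; against a gap's 0.3 kcal/mol, a barrier's own median move is 1.5 kcal/mol: twice as much or more; these numbers are on the change of medium alone, not on how true the continuum model is.

Worked on this pair: a move of 0.3 kcal/mol, within the allowance of 0.6 kcal/mol; the methoxy member has the lower barrier in the gas phase and in the conductor-like model of toluene alike: the order holds.

How often such an estimate holds was counted on some computed cases of the class; for further cases it may hold less often.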